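`COC(=O)[C:4]1=[CH:11][C@H:1]2[C:8](=O)[O:3][C@@H:6]1[C:7](C1CC1)=[CH:9]2`

How far along its path does the saddle point lie when C1-C8 and C6-O3 break in `COC(=O)[C:4]1=[CH:11][C@H:1]2[C:8](=O)[O:3][C@@H:6]1[C:7](C1CC1)=[CH:9]2>>COC(=O)[c:4]1[cH:11][cH:1][cH:9][c:7](C2CC2)[cH:6]1.O=[C:8]=[O:3]`, and does this step go with its class?

Start with the bonds that have to change. Two bonds break, C1-C8 and C6-O3, and no new bond forms between atoms that were apart. Now look at the left side of the arrow. The reactant is a bicycle: C1 and C6 are its two bridgeheads, each carrying one hydrogen, and three bridges of two atoms run between them. One bridge is C11 and C4, joined by a double bond. A second is C9 and C7, also joined by a double bond. The third is the lactone bridge: C8 is a carbonyl carbon bound to C1, and O3 is the ring oxygen bound to C6.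

The step drawn here, read from left to right, is a retro-Diels-Alder loss of carbon dioxide from the bicyclic adduct of a 2-pyrone and an alkyne.

Follow the atoms across the arrow. C8 and O3 leave with the carbonyl oxygen on C8 as the small product, and O3-C8 rises to a double bond. The six carbons left behind are C1, C11, C4, C6, C7 and C9. In the bicycle they already form a six-membered ring, closed through both bridgeheads, and in the other product that ring is a benzene ring. In it, C1-C11, C1-C9, C4-C6 and C6-C7 gain double-bond character. C11-C4 and C9-C7, drawn double in the bicycle, stand as ring bonds of the benzene in the product. No hydrogen moves: C1, C6, C9 and C11 carry one hydrogen on both sides of the arrow.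

Now the groups on these atoms. The methyl ester group sits on C4 and the cyclopropyl group on C7, and neither group changes across the arrow. Both of these carbons are direct neighbours of C6, the bridgehead that loses its bond to O3. C1, the bridgehead that loses its bond to C8, has C11 and C9 as ring neighbours, and each of those carries a hydrogen. In the product the ester group and the cyclopropyl group stand meta to one another, with C6 as the ring carbon between them.

At B3LYP-D3(BJ)/def2-SVP in the gas phase: electronic energies, counted from the minimum at the reactant end of the path; a bond's progress is the share made of its change in Wiberg bond order between the path's two ends. The barrier comes to 15.9 kcal/mol, the reaction energy to -50.6 kcal/mol. The saddle point in numbers: C1-C8 1.78 Å (bond order 0.62) and C6-O3 1.91 Å (bond order 0.46). At the saddle point the two breaking bonds have come 40% of their way on the mean; its class, 372 steps computed alike, has a median of 39%, with eight of ten from 36% to 41%: this step lies at the upper edge of that span, within a point of its end. These steps split at their median reaction energy, -53.4 kcal/mol: the more downhill half has its saddle points at a median of 39%, the other half at 39%: within a point of each other: in this class the two halves do not part; this step is of the less downhill half. Beside two other classes computed alike, from the most downhill on, each with its median reaction energy and the median of how far the bonds have come at its saddle points: this step's own class, 372 steps: -53.4 kcal/mol, 39%; 97 steps of the kind a [2,3]-sigmatropic rearrangement of an allylic sulfoxide or selenoxide (the Mislow-Evans type): -10.3 kcal/mol, 45%; 113 steps of the kind a loss of dihydrogen from a cyclohexa-1,4-diene to an arene: -2.4 kcal/mol, 48%. In 0 of every 100 steps of this step's class the bond that stands in C1-C8's place is further along at the saddle point than the one in C6-O3's, in 83 the other way round; in 17 the two are level or no call can be made; in this step C6-O3 is the further along. On a next step of this step's class allow for 3 points to either side of the class's median: eight of ten or more of its steps lie within that. At the more reliable ωB97M-V/def2-TZVP the median reaction energy for the [2,3]-sigmatropic rearrangement of an allylic sulfoxide or selenoxide would be about -1 kcal/mol in place of -10.3 kcal/mol. In solution an allylic sulfoxide is as a rule more stable than its sulfenate, so that rearrangement usually runs slightly uphill.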